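How high is the climb from two open molecules to one five-membered ring? The step as drawn is `Fc1ccc([N:1]=[N+:7]=[N-:3])cc1.c1ccc([N:2]=[C:5]=[S:9])cc1>>Fc1ccc(-[n:1]2[n:7][n:3][n:2](-c3ccccc3)[c:5]2=[S:9])cc1`. The step drawn here, read from left to right, is a 1,3-dipolar cycloaddition of an organic azide to an isothiocyanate. This way round at the carbon-nitrogen double bond is one of several ways in which these two partners could add: at either double bond of the isothiocyanate group, and either way round at each; calculation alone does not settle which way such partners take in an experiment.

I name the molecules now: partner A is `[N-:3]=[N+:7]=[N:1]c1ccc(F)cc1`, which bears N1, N3 and N7, and partner B is `[S:9]=[C:5]=[N:2]c1ccccc1`, which bears N2, C5 and S9. Next I read the structures. N1 is the end of the nitrogen chain that bears the fluorinated benzene ring. N3 is the bare terminal nitrogen, and N7 sits between them. In partner B, N2 bears the phenyl ring, and C5 stands between N2 and S9. Two bonds must form: N1-C5 and N3-N2. The chain of three nitrogens then joins N2 and C5, so a ring closes. C5-N2 drops to a single bond, and so does N1-N7. S9 stays on C5.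

That leaves me three questions. How long are the new bonds at the saddle point? How far has each come? Does charge pass between the partners?

I fix my terms here: the bond orders are of Wiberg's kind, in the IAO basis and the charges are IAO charges, at B3LYP-D3(BJ)/def2-SVP. I go to the saddle point and measure the new contacts. The optimised structure has lengths of 1.90 Å for N1-C5 and 2.18 Å for N3-N2 at the transition state. Now I count electrons in those contacts, and I find an N1-C5 bond order of 0.44 and an N3-N2 bond order of 0.28. On average the two forming bonds stand at 31% of their change in bond order. I can place the point on the path now: the saddle point is early. What of the bonds already present in partner B? The calculation has a C5-N2 bond order of 1.75 at the transition state and an S9-C5 bond order of 1.61.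

Which partner gives electrons? I see that partner A has given up 0.19 e of charge at the transition state, and partner B has taken up 0.19 e of charge at the transition state.

Now I turn to energies. I settle the convention: unless something else is named, an energy here is an electronic energy at ωB97M-V/def2-TZVP on geometries from B3LYP-D3(BJ)/def2-SVP in the gas phase, and a barrier is counted from the separated molecules. What does it cost to bend each partner into shape? I find that the electronic distortion energy of partner A at B3LYP-D3(BJ)/def2-SVP in the gas phase, 20.8 kcal/mol, and that of partner B, 19.9 kcal/mol, are about the same. Contact between the bent partners pays part of that back: the 20.8 kcal/mol of electronic energy to distort partner A, the 19.9 kcal/mol of electronic energy to distort partner B and the electronic interaction energy of -18.0 kcal/mol between them add up to the barrier of 22.7 kcal/mol in electronic energy above the separated molecules at B3LYP-D3(BJ)/def2-SVP in the gas phase.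

How high is the climb, then? The calculation gives a 26.8 kcal/mol barrier at ωB97M-V/def2-TZVP//B3LYP-D3(BJ)/def2-SVP in the gas phase, in electronic energy, above the separated molecules. Where does the step end? It ends at a reaction energy of -27.3 kcal/mol at ωB97M-V/def2-TZVP//B3LYP-D3(BJ)/def2-SVP in the gas phase, in electronic energy, between the separate, relaxed molecules of the two sides.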